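`O=[C:2]=[CH:7]F.FC(F)[CH:5]=[O:1]`

Fluorine sits on C7 of `O=[C:2]=[CH:7]F`, next to a hydrogen, and C7 is doubly bonded to C2, which carries a terminal oxygen in a double bond of its own. In `[O:1]=[CH:5]C(F)F` a difluoromethyl group and a hydrogen stand on C5, the carbon doubly bonded to O1. The product `O=[C:2]1[O:1][C@@H:5](C(F)F)[C@H:7]1F` is a four-membered ring of C2, C7, C5 and O1, with fluorine on C7, the difluoromethyl group on C5 and the terminal oxygen on C2. So C7-C5 forms and C2-O1 forms, while C7-C2 drops to a single bond and C5-O1 drops to a single bond.

The saddle point and the minima on both sides were optimised at B3LYP-D3(BJ)/def2-SVP, and every other level here is a single point on those structures. How high is the barrier at the level of the optimisation itself? The level is B3LYP-D3(BJ)/def2-SVP in the gas phase and the energies are given in electronic energy, unless something else is named; a barrier is counted from the separated molecules. The calculation finds a barrier of 8.2 kcal/mol in electronic energy above the separated molecules at B3LYP-D3(BJ)/def2-SVP in the gas phase. For the step as a whole it has a -47.6 kcal/mol reaction energy in electronic energy between the separate, relaxed molecules of the two sides at B3LYP-D3(BJ)/def2-SVP in the gas phase.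

Which numbers come from the level whose name is closest to that one? The computed step there starts with a barrier of 11.1 kcal/mol in electronic energy above the separated molecules at B3LYP/6-31G(d)//B3LYP-D3(BJ)/def2-SVP in the gas phase. For the two sides the same calculation has a -45.1 kcal/mol reaction energy in electronic energy between the separate, relaxed molecules of the two sides at B3LYP/6-31G(d)//B3LYP-D3(BJ)/def2-SVP in the gas phase. Set against B3LYP-D3(BJ)/def2-SVP, B3LYP/6-31G(d)//B3LYP-D3(BJ)/def2-SVP raises the barrier, counted from the separated molecules, by 3.0 kcal/mol, both in electronic energy in the gas phase.

And the other level that carries the same dispersion label? Here the computed saddle point has a barrier of 8.4 kcal/mol in electronic energy above the separated molecules at PBE0-D3(BJ)/def2-TZVP//B3LYP-D3(BJ)/def2-SVP in the gas phase. Between the two sides this calculation places a -50.7 kcal/mol reaction energy in electronic energy between the separate, relaxed molecules of the two sides at PBE0-D3(BJ)/def2-TZVP//B3LYP-D3(BJ)/def2-SVP in the gas phase. Set against B3LYP-D3(BJ)/def2-SVP, PBE0-D3(BJ)/def2-TZVP//B3LYP-D3(BJ)/def2-SVP moves the barrier, counted from the separated molecules, by 0.2 kcal/mol, which counts as about the same, both in electronic energy in the gas phase.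

What does the next level give, with the same basis set as the one just named? Its calculation arrives at a barrier of 13.5 kcal/mol in electronic energy above the separated molecules at M06-2X/def2-TZVP//B3LYP-D3(BJ)/def2-SVP in the gas phase. The step as a whole comes out with a -46.7 kcal/mol reaction energy in electronic energy between the separate, relaxed molecules of the two sides at M06-2X/def2-TZVP//B3LYP-D3(BJ)/def2-SVP in the gas phase. Set against B3LYP-D3(BJ)/def2-SVP, M06-2X/def2-TZVP//B3LYP-D3(BJ)/def2-SVP raises the barrier, counted from the separated molecules, by 5.3 kcal/mol, both in electronic energy in the gas phase.

Two levels remain, both with a Greek letter in their names. Which numbers belong to the one that keeps this basis set? The saddle point comes out with a barrier of 12.3 kcal/mol in electronic energy above the separated molecules at ωB97M-V/def2-TZVP//B3LYP-D3(BJ)/def2-SVP in the gas phase. For the two sides the computed value is a -47.5 kcal/mol reaction energy in electronic energy between the separate, relaxed molecules of the two sides at ωB97M-V/def2-TZVP//B3LYP-D3(BJ)/def2-SVP in the gas phase. Set against B3LYP-D3(BJ)/def2-SVP, ωB97M-V/def2-TZVP//B3LYP-D3(BJ)/def2-SVP raises the barrier, counted from the separated molecules, by 4.1 kcal/mol, both in electronic energy in the gas phase.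

And the last level, with a basis set of its own? The calculation there gives a barrier of 14.6 kcal/mol in electronic energy above the separated molecules at ωB97X-D/6-311+G(d,p)//B3LYP-D3(BJ)/def2-SVP in the gas phase. Beside it stands a -46.1 kcal/mol reaction energy in electronic energy between the separate, relaxed molecules of the two sides at ωB97X-D/6-311+G(d,p)//B3LYP-D3(BJ)/def2-SVP in the gas phase. Set against B3LYP-D3(BJ)/def2-SVP, ωB97X-D/6-311+G(d,p)//B3LYP-D3(BJ)/def2-SVP raises the barrier, counted from the separated molecules, by 6.4 kcal/mol, both in electronic energy in the gas phase.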